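`C[C:3]1([CH:7]=[O:4])N[CH:8]1[OH:1]`

A methyl group and an aldehyde group sit on C3, a hydroxyl group and one hydrogen sit on C8, and C3 and C8 are neighbours in a three-membered ring closed by a nitrogen that carries one hydrogen: `C[C:3]1([CH:7]=[O:4])N[CH:8]1[OH:1]>>C/[C:3](N[CH:8]=[O:1])=[CH:7]/[OH:4]`. The bonds that change in this step: a hydrogen-oxygen bond forms, a carbon-carbon bond breaks, a hydrogen-oxygen bond breaks, a carbon-carbon single bond becomes a double bond, a carbon-oxygen single bond becomes a double bond and a carbon-oxygen double bond becomes a single bond; the members of its class, steps that start from one molecule, drawn from two public data sets and recomputed here, share this pattern. Of a structure only the changing bonds, and which of them have an atom in common, decide on membership; 10 non-hydrogen atoms is the largest member's size.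

Now the step atom by atom, starting from the reactant `C[C:3]1([CH:7]=[O:4])N[CH:8]1[OH:1]`. The aldehyde carbon C7 bears one hydrogen and a double bond to O4, and H1 is the hydrogen of the hydroxyl group on O1. C3-C8 breaks and the three-membered ring is gone. O1-H1 breaks and O4-H1 forms, which hands H1 from one oxygen to the other. In the same step C8-O1 rises to a double bond, C3-C7 rises to a double bond, and C7-O4 drops to a single bond. At the saddle point H1, O1, C8, C3, C7 and O4 are the ring of six reacting atoms. The product `C/[C:3](=[CH:7]/[OH:4])N[CH:8]=[O:1]` is an open chain, and what is new in it is a formamide group, with C8 bearing O1 and one hydrogen, and an enol, with C7 bearing the hydroxyl group and C3 bearing the methyl group and the nitrogen.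

B3LYP-D3(BJ)/def2-SVP, gas phase, for energies, geometries and harmonic frequencies alike; in this class one molecule passes through the saddle point, and both barriers count from the minimum at the reactant end of the path. Vibrations keep half a quantum each even at absolute zero: the zero-point energy; its change on the way to the saddle point goes into the barrier. In electronic energy the barrier is 7.0 kcal/mol, with zero-point energy 4.7 kcal/mol: this step's correction comes to -2.3 kcal/mol. 31 steps of the class are counted: their median correction is -3.7 kcal/mol, and four of five run from -4.4 kcal/mol to -2.2 kcal/mol; this step's correction lies inside that range. With only the electronic barrier of a further step in hand: take off 3.7 kcal/mol, keep 1.5 kcal/mol as margin; at least four of five counted steps lay inside. Here: 7.0 kcal/mol less 3.7 kcal/mol leaves 3.3 kcal/mol, against 4.7 kcal/mol computed: 1.4 kcal/mol apart, inside the margin.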